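The bonds to be made and broken are read from the labels of `C[C:8]1(C)[O:5][CH:6]=[C:2]1C1OCCO1>>C[C:8](C)=[C:2](C1OCCO1)[CH:6]=[O:5]`. As drawn, from left to right, this step is a four-electron ring opening of a 2H-oxete. The reactant is a four-membered ring built from O5, C6, C2 and C8, with C6 and C2 joined by a double bond. C8 carries two methyl groups and is bonded to O5 and C2. C6 carries one hydrogen and is bonded to O5. C2 carries a dioxolane ring, attached through the carbon that stands between that ring's two oxygen atoms. O5-C8 breaks, which opens the four-membered ring; no pair of atoms unbonded in the reactant becomes bonded in the product. O5-C6 rises to a double bond, and C6 and O5 make up the aldehyde group of the product. C2-C8 rises to a double bond, with the two methyl groups on C8 at one end and, at the other, C2 with its dioxolane ring and the aldehyde carbon C6. C6-C2 drops to a single bond. The zero of every barrier is the reactant at its lowest located minimum; the level is B3LYP-D3(BJ)/def2-SVP throughout, and the kind of energy is electronic; no structure was relaxed in a solvent model: each such model acts on the gas-phase geometries as they are. From a conductor-like polarizable continuum model of acetonitrile to the SMD (solvation model based on density) continuum model of acetonitrile this step's barrier goes from 21.2 kcal/mol to 21.6 kcal/mol: the change of model shifts the barrier by +0.4 kcal/mol. Taking the 318 counted steps of the class together, the shifts centre on a median of +0.3 kcal/mol, with eight of ten inside +0.1 kcal/mol to +0.5 kcal/mol; this step is one of the counted; it lies within that span. Where a further step of this class comes in, to get the barrier in the SMD model of acetonitrile, add 0.3 kcal/mol to the one in the conductor-like model of acetonitrile, the margin being 0.2 kcal/mol (so far does the span reach from its median); what the margin covers is the shift's spread among the counted steps, not a model's error; at 0.2 kcal/mol the margin is over half of the median's 0.3 kcal/mol: the rule says which way the barrier shifts rather than how far. On the present step 21.2 kcal/mol plus 0.3 kcal/mol comes out at 21.5 kcal/mol, beside 21.6 kcal/mol computed in the SMD model of acetonitrile, a distance of 0.1 kcal/mol, inside the margin; without the 0.3 kcal/mol of the rule the gap is 0.4 kcal/mol.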